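A: Look at `Clc1cccc([C:8](/[CH:9]=[CH:4]\[CH:7]=[CH2:6])=[CH2:3])c1`. On seeing it, the forecaster thought of a thermal ring closure of a triene, with the two methylene ends meeting.

B: Let me read the drawing for myself. C3 and C6 are both terminal methylene carbons. C8 carries the chlorophenyl group and is joined to C3 and C9. The chain then runs through C9, C4 and C7 to C6.

A: Right, and the product is `Clc1cccc([C:8]2=[CH:9][CH:4]=[CH:7][CH2:6][CH2:3]2)c1`. C6-C3 forms. C7-C4 rises to a double bond, and so does C9-C8. C6-C7 drops to a single bond, and C4-C9 and C8-C3 do likewise.

B: What did the forecaster make of the height of the barrier?

A: The forecaster reasoned that six electrons moving round a cycle with good overlap should give a moderate climb. It thought that the aryl group, not being on a terminal carbon, would neither help nor hurt the forming bond much. The forecaster assumed that the chlorine would be too remote to matter.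

B: And the geometry at the saddle point?

A: The forecaster pictured a long forming bond, since the two termini would only need to begin overlapping while the double bonds redistribute. It reasoned that the new bond would be partly made and that the pi bonds would be about midway, so the guessed position was central.

B: Then the calculation. Which stationary point was located?

A: A saddle point with a single imaginary frequency of 529i cm-1. As for the course of the changes, along the path the bonds change in one stage.

B: How far apart are the two methylene carbons there?

A: The optimised structure has C6-C3 at 2.27 Å at the transition state, against C6-C3 at 1.53 Å at the product end of the path. On that distance, the blind forecast of 2.20 Å for C6-C3 at the transition state came out 0.07 Å too short, which counts as a hit.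

B: Before bond orders, what do the words mean here?

A: A note on definitions: the charges are IAO charges and the bond orders are of Wiberg's kind, in the IAO basis, at B3LYP-D3(BJ)/def2-SVP. The new bond shows a C6-C3 bond order of 0.42 at the transition state.

B: And the five bonds of the chain?

A: Three of them come out with a C6-C7 bond order of 1.50, a C4-C9 bond order of 1.46 and a C8-C3 bond order of 1.43. The other two have a C7-C4 bond order of 1.40 and a C9-C8 bond order of 1.34.

B: Do the termini take up any charge?

A: The analysis puts -0.27 e on C6 at the reactant end of the path and -0.26 e on C6 at the transition state. For the other terminus it has -0.28 e on C3 at the reactant end of the path and -0.27 e on C3 at the transition state.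

B: Where along the way does the saddle point lie?

A: By the measure of progress, C6-C3 has made 41% of its change in bond order. The blind forecast that the transition state would be central holds: the transition state is central.

B: Now the energies. What is the convention?

A: It is this: unless something else is named, an energy here is an enthalpy at ωB97M-V/def2-TZVP on geometries from B3LYP-D3(BJ)/def2-SVP in the gas phase, and a barrier is counted from the reactant at its lowest located minimum. The ring closure comes with a -21.4 kcal/mol reaction energy in enthalpy between the separate, relaxed molecules of the two sides at ωB97M-V/def2-TZVP//B3LYP-D3(BJ)/def2-SVP in the gas phase.

B: And the climb?

A: The calculation finds a barrier of 26.3 kcal/mol in enthalpy above the reactant at its lowest located minimum at ωB97M-V/def2-TZVP//B3LYP-D3(BJ)/def2-SVP in the gas phase. Concerning the height, the blind forecast of 28.0 kcal/mol for the barrier in enthalpy above the reactant at its lowest located minimum at ωB97M-V/def2-TZVP//B3LYP-D3(BJ)/def2-SVP in the gas phase came out 1.7 kcal/mol too high, which counts as a hit.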